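`O=[S:2]1(=O)[CH2:5][C:8](C(F)(F)F)=[CH:4][C@H:3]1c1ccccc1`

A phenyl group sits on C3, one of the two carbons bonded to sulfur, and a trifluoromethyl group sits on C8, one atom along the ring from the other, in the reaction as drawn: `O=[S:2]1(=O)[CH2:5][C:8](C(F)(F)F)=[CH:4][C@H:3]1c1ccccc1>>O=[S:2]=O.FC(F)(F)[C:8](=[CH2:5])/[CH:4]=[CH:3]/c1ccccc1`. As drawn, from left to right, this step is a cheletropic loss of sulfur dioxide from a 3-sulfolene to a diene. The reactant is a five-membered ring of S2, C5, C8, C4 and C3. S2 carries two oxo oxygens and is bonded to two ring carbons, C5 and C3. C5 is a methylene carbon with two hydrogens. C3 carries one hydrogen and the phenyl group, and it is the one stereocentre of the molecule as drawn. C4 carries one hydrogen and is joined to C8 by the double bond of the ring. C8 carries no hydrogen: its three neighbours are C5, C4 and the carbon of the trifluoromethyl group. The double bond of the ring stands between the two carbons that have no bond to sulfur, and each of its ends is joined to one sulfur-bound carbon. Two bonds break, C5-S2 and C3-S2, and no bond forms between atoms that were apart in the reactant. Sulfur departs with both of its oxygens as sulfur dioxide. C5-C8 rises to a double bond, C4-C3 rises to a double bond, and C8-C4 drops to a single bond. What is new in the organic product is an open chain of four carbons with two double bonds: C5 is now a terminal methylene, and C3 has lost its stereocentre, with the phenyl group trans to C8 across C4-C3. Both barriers are electronic energies in the gas phase, counted from the reactant at its lowest located minimum, on geometries from B3LYP-D3(BJ)/def2-SVP. This step's barrier is 16.3 kcal/mol at B3LYP-D3(BJ)/def2-SVP and 20.0 kcal/mol at B3LYP-D3(BJ)/def2-TZVP: it moves by +3.7 kcal/mol. Its class, 477 steps computed alike, has a median of +5.2 kcal/mol for that change, with eight of ten from +3.7 kcal/mol to +6.3 kcal/mol: this step lies at the lower edge of that span. In eight of ten or more of these steps the class's median, added to the barrier at B3LYP-D3(BJ)/def2-SVP, gave the barrier at B3LYP-D3(BJ)/def2-TZVP to within 1.5 kcal/mol: on a next step of the class computed alike allow for that much. On this step itself 16.3 kcal/mol with the median added gives 21.5 kcal/mol, 1.5 kcal/mol from the 20.0 kcal/mol at B3LYP-D3(BJ)/def2-TZVP: within that allowance. This step's barrier is better taken from ωB97M-V/def2-TZVP, which on the same geometries gives 30.4 kcal/mol.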